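Look at what the forecaster had in front of it: the structures, the bonds that change, the level and the medium. What could it not see? Any number from the calculation. Here is the step as drawn: `C(CC)[N:1]1C[C@H](Nc2ccc3[nH]ncc3c2)CCC1.c1cc(ccc1F)[CH2:2][Br:4]>>CCC[N@@+:1]1([CH2:2]c2ccc(F)cc2)CCC[C@@H](Nc2ccc3[nH]ncc3c2)C1.[Br-:4]`.

In kind, the step is a halide displacement at carbon by a tertiary amine.

Read the labels with me. N1 is the ring nitrogen of the substrate, and it also bears a propyl group. C2 is the methylene carbon of the fluorobenzyl bromide, bonded to Br4 and to the aromatic ring. N1-C2 forms and C2-Br4 breaks, which leaves a positive nitrogen and a bromide ion.

What would you make of that with no computer at hand? The forecaster reasoned that two neutral partners would give a cation and an anion and that only attraction within the pair would pay for that separation. It expected this to raise the barrier. What would pull the other way? It reasoned that bromide should be a good leaving group and that the benzylic carbon should let the ring delocalise charge. It expected the trialkyl amine to be a strong nucleophile as well.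

Which way would the lengths go? The forecaster expected the carbon-bromine bond to be stretched past its normal length at the saddle point, with ionisation advanced. The forecaster reasoned that N1-C2 should remain clearly longer than a finished ammonium bond, since a benzylic centre should tolerate a loose transition state and the substituents at N1 should hold the nucleophile back a little.

Now for the calculation. The source of both energies and geometries is a neural network potential named OrbMol v2. Values are gas-phase electronic energy, measured from the complex of the two partners, except where stated.

What is the barrier, then? The calculation arrives at a 25.5 kcal/mol barrier. The blind forecast of 19.0 kcal/mol for the barrier lies 6.5 kcal/mol under the calculated value. One starting conformer stands behind the barrier.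

Now the geometry. GFN2-xTB provided the Wiberg bond orders and the charges. Around C2, the saddle point shows an angle N1-C2-Br4 of 160° at the saddle.

Take the breaking bond, C2-Br4. How far apart do you find these two atoms? You read C2-Br4 measuring 1.96 Å at the path's start, then C2-Br4 measuring 2.59 Å in the transition structure. The guess of 2.55 Å for C2-Br4 is 0.04 Å shorter than the calculated value. The same picture gives a bond order of 0.43 for C2-Br4.

Now the forming bond, N1-C2. You can begin with N1-C2 at 1.53 Å at the product end. Beside it stand a bond order of 0.36 for N1-C2 at the saddle and N1-C2 measuring 1.98 Å at the saddle point. The guess of 2.08 Å for N1-C2 is 0.10 Å longer than the calculated value. The potential imitates ωB97M-V with def2-TZVPD.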